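Both reactions start from the same diazo compound, `CC[C:6](C)=[N+:4]=[N-:9]`, whose carbon C6 bears a methyl and an ethyl group and is bound to N4, with N9 at the terminal end. The partner in each case is a terminal alkyne: `[CH:7]#[C:1]C` in the methyl member and `[CH:7]#[C:1]COC` in the methoxymethyl member. In both alkynes, C7 is the carbon that bears hydrogen and C1 is the inner carbon that bears the group that varies. Two bonds form, C6-C1 and N9-C7, and a five-membered ring closes, as drawn in `CC[C@@:6]1(C)[N:4]=[N:9][CH:7]=[C:1]1C`. The one change sits directly on C1, an atom that gains a bond in this step. Both varied groups attach to C1 through a carbon. In the methoxymethyl group that carbon bears an oxygen, which in turn bears a methyl group.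

From the structures the forecaster reasoned that this oxygen would pull electrons from the alkyne through the saturated carbon. It expected that pull to lower the unoccupied orbitals of the alkyne and to make it a better partner for the diazo compound. The forecaster thought that the methyl group would work against that interaction by donating weakly. It expected the methoxymethyl alkyne to have the lower barrier. The forecaster reasoned that an effect passing through one saturated carbon would be weak, and it guessed the gap between the two barriers accordingly.

What follows is electronic energy at ωB97M-V/def2-TZVP on geometries from B3LYP-D3(BJ)/def2-SVP in the gas phase wherever nothing else is named, with each barrier counted from the separated molecules. On the direction of the effect, the blind forecast that the methoxymethyl member would have the lower barrier holds: the barrier in electronic energy above the separated molecules at ωB97M-V/def2-TZVP//B3LYP-D3(BJ)/def2-SVP in the gas phase for the methoxymethyl member, 11.1 kcal/mol, is lower than that for the methyl member, 15.0 kcal/mol. The blind forecast of 1.5 kcal/mol for the gap by which the methoxymethyl member would lie below the other, both barriers taken in electronic energy above the separated molecules at ωB97M-V/def2-TZVP//B3LYP-D3(BJ)/def2-SVP in the gas phase, came out 2.4 kcal/mol too small. Read from one member to the other, the barrier in electronic energy above the separated molecules at ωB97M-V/def2-TZVP//B3LYP-D3(BJ)/def2-SVP in the gas phase of the methoxymethyl member lies 3.9 kcal/mol below that of the methyl member.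

The transition states come next. The bond orders are of Wiberg's kind, in the IAO basis, at B3LYP-D3(BJ)/def2-SVP. Across the pair, the transition state is early in both members. The bond at the changed atom is C6-C1, and its partner in the ring is N9-C7. The two members are about the same in the mean share of their change in bond order that the two forming bonds have made, the share of its change in bond order that C6-C1 has made, the share of its change in bond order that N9-C7 has made and the synchronicity, all at the transition state. C6-C1 and N9-C7 are about equally far along at the transition state of the methoxymethyl member.

The step ends with the ring closed in both members, and there the reaction energy in electronic energy between the separate, relaxed molecules of the two sides at ωB97M-V/def2-TZVP//B3LYP-D3(BJ)/def2-SVP in the gas phase for the methyl member, -59.8 kcal/mol, is higher than that for the methoxymethyl member, -61.5 kcal/mol. The level that supplied the geometries gives a second pair of barriers. The barrier in electronic energy above the separated molecules at B3LYP-D3(BJ)/def2-SVP in the gas phase for the methoxymethyl member, 8.0 kcal/mol, is lower than that for the methyl member, 12.0 kcal/mol.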